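How high is the barrier of this reaction, and what exactly does that number mean?

Let us start from the drawing: `CS(=O)(=O)[N:7]=[N+:2]=[N-:8].c1csc([C:6]#[CH:3])c1>>CS(=O)(=O)[n:7]1[n:2][n:8][c:6](-c2cccs2)[cH:3]1`. N7 carries the sulfonyl group, N2 stands in the middle of the azide, and N8 is its open end. C6 carries the thiophene ring, and C3 carries only a hydrogen. Two bonds form: N7-C3 and N8-C6. The product holds a five-membered ring of three nitrogens and two carbons.

The step drawn here, read from left to right, is a 1,3-dipolar cycloaddition of an azide to an alkyne.

From the structures alone, the forecaster reasoned that the sulfonyl group should make the azide a more electrophilic partner. It reasoned that the thiophene should spread the positive character expected on C6. The forecaster argued that the sulfonyl group should also take density from N7, so the gain should stay moderate. It judged that a parent barrier should come down somewhat with these groups. The forecaster expected a strongly exothermic step because two pi bonds are traded for two sigma bonds and a triazole ring forms. It thought that lost conjugation between alkyne and thiophene should offset some of that gain, but that premise is probably mistaken, as the thiophene stays conjugated, now with the triazole ring.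

Now we need a convention: what follows is electronic energy at ωB97M-V/def2-TZVP on geometries from B3LYP-D3(BJ)/def2-SVP in the gas phase, with each barrier counted from the separated molecules, wherever nothing else is named. The calculation places the saddle point at a 20.6 kcal/mol barrier at ωB97M-V/def2-TZVP//B3LYP-D3(BJ)/def2-SVP in the gas phase, in electronic energy, above the separated molecules. On the height of this climb, the blind forecast of 19.5 kcal/mol for the barrier in electronic energy above the separated molecules at ωB97M-V/def2-TZVP//B3LYP-D3(BJ)/def2-SVP in the gas phase was 1.1 kcal/mol too low, which counts as a hit.

Take zero-point energy next, and the saddle point sits at a 21.3 kcal/mol barrier at ωB97M-V/def2-TZVP//B3LYP-D3(BJ)/def2-SVP in the gas phase, in electronic energy with zero-point energy, above the separated molecules. Enthalpy gives a 21.0 kcal/mol barrier at ωB97M-V/def2-TZVP//B3LYP-D3(BJ)/def2-SVP in the gas phase, in enthalpy, above the separated molecules. Now free energy: the harmonic treatment gives a 33.6 kcal/mol barrier at ωB97M-V/def2-TZVP//B3LYP-D3(BJ)/def2-SVP in the gas phase, in free energy (harmonic, 1 atm), above the separated molecules. The barrier, counted from the separated molecules, rises by 13.0 kcal/mol when free energy (harmonic, 1 atm) takes the place of electronic energy at B3LYP-D3(BJ)/def2-SVP in the gas phase. Treating the low modes after Grimme gives a 34.8 kcal/mol barrier at ωB97M-V/def2-TZVP//B3LYP-D3(BJ)/def2-SVP in the gas phase, in free energy (low modes after Grimme, 1 atm), above the separated molecules.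

The standard state of a free energy for dissolved molecules is the reference concentration at which each species is counted, a mole per litre. On that footing, the harmonic treatment gives a 31.7 kcal/mol barrier at ωB97M-V/def2-TZVP//B3LYP-D3(BJ)/def2-SVP in the gas phase, in free energy (harmonic, 1 M), above the separated molecules. The low-mode treatment there gives a 32.9 kcal/mol barrier at ωB97M-V/def2-TZVP//B3LYP-D3(BJ)/def2-SVP in the gas phase, in free energy (low modes after Grimme, 1 M), above the separated molecules.

Now hold the structures still and change the method. Keeping the structures of the saddle point and of the minima on both sides as B3LYP-D3(BJ)/def2-SVP gave them, the barrier in electronic energy above the separated molecules in the gas phase is 14.3 kcal/mol at B3LYP-D3(BJ)/def2-SVP, 18.5 kcal/mol at M06-2X/6-31G(d), 23.3 kcal/mol at M06-2X/def2-TZVP, 14.3 kcal/mol at PBE0-D3(BJ)/def2-SVP and 20.6 kcal/mol at ωB97M-V/def2-TZVP. Set against the level that produced the geometries, in electronic energy in the gas phase, the change from B3LYP-D3(BJ)/def2-SVP to M06-2X/6-31G(d)//B3LYP-D3(BJ)/def2-SVP raises the barrier, counted from the separated molecules, by 4.2 kcal/mol. In electronic energy in the gas phase, the change from B3LYP-D3(BJ)/def2-SVP to M06-2X/def2-TZVP//B3LYP-D3(BJ)/def2-SVP raises the barrier, counted from the separated molecules, by 9.0 kcal/mol. Finally, in electronic energy in the gas phase, the change from B3LYP-D3(BJ)/def2-SVP to PBE0-D3(BJ)/def2-SVP//B3LYP-D3(BJ)/def2-SVP moves the barrier, counted from the separated molecules, by 0.0 kcal/mol: the two values count as about the same.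

Last comes the place where the step leads. The path ends at a reaction energy of -62.0 kcal/mol at ωB97M-V/def2-TZVP//B3LYP-D3(BJ)/def2-SVP in the gas phase, in electronic energy, between the minima at the two ends of the path. The geometry's own level shows a reaction energy of -60.2 kcal/mol at B3LYP-D3(BJ)/def2-SVP in the gas phase, in electronic energy, between the minima at the two ends of the path. The two sides as separate molecules show a reaction energy of -66.1 kcal/mol at ωB97M-V/def2-TZVP//B3LYP-D3(BJ)/def2-SVP in the gas phase, in electronic energy, between the separate, relaxed molecules of the two sides. The blind forecast of -52.0 kcal/mol for the reaction energy in electronic energy between the separate, relaxed molecules of the two sides at ωB97M-V/def2-TZVP//B3LYP-D3(BJ)/def2-SVP in the gas phase was 14.1 kcal/mol too high.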